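Five atoms make the ring in which the bonds change, three from one molecule and two from the other: `[CH:2]#[N+:1][NH-:8].CC(C)N(C)[C:5]#[N:9]>>CC(C)N(C)[c:5]1[nH:8][n:1][cH:2][n:9]1`. The first partner, `[CH:2]#[N+:1][NH-:8]`, brings the chain C2, N1, N8, with a formal plus charge on N1 and a formal minus charge on N8. The second, `CC(C)N(C)[C:5]#[N:9]`, brings its cyano group, C5 and N9, and C5 carries a nitrogen with a methyl and an isopropyl group on it. The two new bonds are C2-N9 and N8-C5. C2-N1 and N9-C5 are each drawn triple on the left and as ring bonds on the right. The product `CC(C)N(C)[c:5]1[n:9][cH:2][n:1][nH:8]1` has a five-membered ring of three nitrogens and two carbons, with a hydrogen on N8.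

As drawn, from left to right, this step is a 1,3-dipolar cycloaddition of a nitrile imine to a nitrile.

How high is the climb from the two separate molecules to the saddle point? And how much does the answer depend on the kind of energy and on the level used?

Barriers are counted from the separated molecules; unless something else is named they are given in electronic energy, in the gas phase, at ωB97M-V/def2-TZVP//B3LYP-D3(BJ)/def2-SVP. The calculation gives a barrier in electronic energy above the separated molecules at ωB97M-V/def2-TZVP//B3LYP-D3(BJ)/def2-SVP in the gas phase that comes to 9.3 kcal/mol.

Now go through the kinds of energy for that same saddle point. With zero-point energy included, the step shows a barrier in electronic energy with zero-point energy above the separated molecules at ωB97M-V/def2-TZVP//B3LYP-D3(BJ)/def2-SVP in the gas phase that comes to 10.6 kcal/mol. Enthalpy is the next stop, with a barrier in enthalpy above the separated molecules at ωB97M-V/def2-TZVP//B3LYP-D3(BJ)/def2-SVP in the gas phase that comes to 10.1 kcal/mol. Moving on to free energy, the step carries a barrier in free energy (harmonic, 1 atm) above the separated molecules at ωB97M-V/def2-TZVP//B3LYP-D3(BJ)/def2-SVP in the gas phase that comes to 21.4 kcal/mol.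

The treatment of low modes after Grimme places each vibration's entropy between that of a harmonic oscillator and that of a free rotor, closer to the rotor the softer the vibration, and keeps zero-point energy and enthalpy harmonic. That treatment leaves the step with a barrier in free energy (low modes after Grimme, 1 atm) above the separated molecules at ωB97M-V/def2-TZVP//B3LYP-D3(BJ)/def2-SVP in the gas phase that comes to 22.2 kcal/mol.

The standard state is the last switch. The harmonic route then shows a barrier in free energy (harmonic, 1 M) above the separated molecules at ωB97M-V/def2-TZVP//B3LYP-D3(BJ)/def2-SVP in the gas phase that comes to 19.5 kcal/mol. The route through the soft-vibration treatment shows a barrier in free energy (low modes after Grimme, 1 M) above the separated molecules at ωB97M-V/def2-TZVP//B3LYP-D3(BJ)/def2-SVP in the gas phase that comes to 20.3 kcal/mol.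

Next, keep the structures and swap the method used for the energy. With the saddle point and the minima on both sides kept as optimised at B3LYP-D3(BJ)/def2-SVP, the barrier in electronic energy above the separated molecules in the gas phase comes to 5.6 kcal/mol at B3LYP-D3(BJ)/def2-SVP, 5.5 kcal/mol at B3LYP-D3(BJ)/6-31G(d), 9.2 kcal/mol at M06-2X/6-311+G(d,p), 11.0 kcal/mol at ωB97X-D/def2-TZVP and 9.3 kcal/mol at ωB97M-V/def2-TZVP. Each of these can be compared with the level that built the geometries. Taking them one at a time, set against B3LYP-D3(BJ)/def2-SVP, B3LYP-D3(BJ)/6-31G(d)//B3LYP-D3(BJ)/def2-SVP moves the barrier, counted from the separated molecules, by 0.1 kcal/mol, which counts as about the same, both in electronic energy in the gas phase. Next, set against B3LYP-D3(BJ)/def2-SVP, M06-2X/6-311+G(d,p)//B3LYP-D3(BJ)/def2-SVP raises the barrier, counted from the separated molecules, by 3.6 kcal/mol, both in electronic energy in the gas phase. Then, set against B3LYP-D3(BJ)/def2-SVP, ωB97X-D/def2-TZVP//B3LYP-D3(BJ)/def2-SVP raises the barrier, counted from the separated molecules, by 5.4 kcal/mol, both in electronic energy in the gas phase.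

That leaves the finished ring. The step ends with a reaction energy of -79.7 kcal/mol in electronic energy between the minima at the two ends of the path at ωB97M-V/def2-TZVP//B3LYP-D3(BJ)/def2-SVP in the gas phase. The same path shows a reaction energy of -75.8 kcal/mol in electronic energy between the minima at the two ends of the path at B3LYP-D3(BJ)/def2-SVP in the gas phase.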